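The forecaster saw `COC(=O)[N-:8][N+:9](C)=[CH2:7].c1cc([C:2]#[CH:4])co1>>COC(=O)[N:8]1[N:9](C)[CH2:7][C:2](c2ccoc2)=[CH:4]1` and thought of N8 as the end that would strike at the alkyne. The step drawn here, read from left to right, is a 1,3-dipolar cycloaddition of an azomethine imine to an alkyne. Partner A is `[CH2:7]=[N+:9](C)[N-:8]C(=O)OC`, which bears C7, N8 and N9, and partner B is `[CH:4]#[C:2]c1ccoc1`, which bears C2 and C4.

Read the drawing before anything else. N8 carries the ester group and N9 carries a methyl group. C7 is the methylene end, double-bonded to N9. C2 bears the furan ring and C4 bears the terminal hydrogen. Two bonds form, C7-C2 and N8-C4. C7-N9 drops to a single bond, and the triple bond C2-C4 ends as a double bond. The drawn product is a five-membered ring with both nitrogens side by side in it.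

The forecaster reasoned that the filled orbital of partner A would be concentrated on N8. It reasoned that this orbital would push into the empty orbital of partner B, and that the empty orbital would be largest on C4. It thought the furan ring would shield C2, and that C2 would be the weaker target for C7. So it expected N8-C4 to stand noticeably shorter than C7-C2 at the transition state. The forecaster argued that an alkyne should give a strongly exothermic cycloadduct. It expected an early transition state with both new bonds still long. The forecaster judged that the ester group would damp the push from N8 and that the furan ring would help only mildly. It assumed that tightening the two partners from their complex into the cyclic arrangement would add an entropic penalty. The forecaster concluded with a figure for the barrier and one for each new bond.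

Now to the computed saddle point, starting with the geometry. The optimised structure has a C7-C2 distance of 2.36 Å at the transition state. The forecast of 2.40 Å for C7-C2 was 0.04 Å too long, which counts as a hit. The other new bond shows an N8-C4 distance of 2.17 Å, and the forecast of 2.15 Å for N8-C4 was 0.02 Å too short, which counts as a hit. The finished ring holds a C7-C2 distance of 1.52 Å at the product end of the path and an N8-C4 distance of 1.40 Å.

How far have the bonds come at the saddle point? The bond orders are of Wiberg's kind, in the IAO basis and the charges are IAO charges, at B3LYP-D3(BJ)/def2-SVP. The two new bonds stand at a bond order of 0.25 for C7-C2 at the transition state and a bond order of 0.29 for N8-C4. The multiple bonds of the partners stand at a bond order of 1.45 for C7-N9 and a bond order of 2.48 for C2-C4. C7-C2 stands at 25% of its change in bond order, and N8-C4 stands at 26% of its change in bond order. N8-C4 and C7-C2 are about equally far along at the transition state. On average the two forming bonds stand at 26% of their change in bond order at the transition state. On the look of that point, the blind forecast that the transition state would be early holds: the transition state is early. Along the reaction path, the path has a single stage.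

Does charge cross between the partners at the saddle point? Partner A has given up 0.06 e of charge at the transition state, and partner B has taken up 0.06 e of charge at the transition state.

Then the energies. For these, the setting, unless another is named: free energy (harmonic, 1 atm), ωB97M-V/def2-TZVP//B3LYP-D3(BJ)/def2-SVP, the gas phase, with a barrier measured from the complex of the two partners. What does it cost to bend each partner into its saddle-point shape? The electronic distortion energy of partner A at B3LYP-D3(BJ)/def2-SVP in the gas phase, 8.1 kcal/mol, and that of partner B, 8.4 kcal/mol, are about the same. The 8.1 kcal/mol of electronic energy to distort partner A, the 8.4 kcal/mol of electronic energy to distort partner B and the electronic interaction energy of -13.7 kcal/mol between them add up to the barrier of 2.8 kcal/mol in electronic energy above the separated molecules at B3LYP-D3(BJ)/def2-SVP in the gas phase. And what does the whole step come to? The computed result is a reaction energy of -52.8 kcal/mol at ωB97M-V/def2-TZVP//B3LYP-D3(BJ)/def2-SVP in the gas phase, in free energy (harmonic, 1 atm), between the minima at the two ends of the path. For the climb itself the calculation gives a 17.0 kcal/mol barrier at ωB97M-V/def2-TZVP//B3LYP-D3(BJ)/def2-SVP in the gas phase, in free energy (harmonic, 1 atm), above the complex of the two partners; the blind forecast of 20.0 kcal/mol for the barrier in free energy (harmonic, 1 atm) above the complex of the two partners at ωB97M-V/def2-TZVP//B3LYP-D3(BJ)/def2-SVP in the gas phase was 3.0 kcal/mol too high.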